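You begin where the forecaster began. It could see the structures, the two bonds that form and break, the level and the medium, and it could see no number from the calculation. Here is the drawing: `CC[N:4](/[CH:1]=[N:8]/c1ccc(Cl)cc1)[C:3](C)=O>>CC/[N:4]=[CH:1]/[N:8](c1ccc(Cl)cc1)[C:3](C)=O`. The step drawn here, read from left to right, is a 1,3-shift of an acyl group between the two nitrogens of an amidine.

Read the left side with care. C3 is the carbonyl carbon of the acetyl group and sits on N4, which also carries an ethyl group. N4 is joined to C1, and C1 is joined by a double bond to N8, which carries the chlorinated aryl ring. What has to change? C3-N4 breaks and C3-N8 forms. N4-C1 rises to a double bond, and C1-N8 drops to a single bond. The acetyl group ends up on N8, and the ethyl group stays on N4.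

What would you guess from that alone? The forecaster pictured C3 partly bonded to N4 and N8 at once in a cyclic arrangement. It expected the carbonyl carbon to become roughly tetrahedral and to lose its conjugation with the amide nitrogen during the crossing. The forecaster thought the ring would be costly. It expected the amidine to twist as well. The forecaster judged that these costs together would make up the barrier.

How long should the two partial bonds be? The forecaster reasoned that the ring would collapse if they were too short. It guessed a length for each from that limit.

And where should the transition state lie? The forecaster argued that N4 with its ethyl group would be the better donor. It thought N8 would be the weaker nucleophile toward C3 with its lone pair partly drawn into the aryl ring. It inferred that the two amide forms would be nearly balanced. It expected C3 to stand about equidistant from both nitrogens. It concluded that the position would be central.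

Now to the calculation. How high is the climb? Energies first: energies are given in electronic energy at B3LYP-D3(BJ)/def2-SVP in the gas phase and a barrier is counted from the reactant at its lowest located minimum, unless something else is named. The calculation gives a 39.3 kcal/mol barrier in electronic energy above the reactant at its lowest located minimum at B3LYP-D3(BJ)/def2-SVP in the gas phase. The blind forecast of 30.0 kcal/mol for the barrier in electronic energy above the reactant at its lowest located minimum at B3LYP-D3(BJ)/def2-SVP in the gas phase turned out 9.3 kcal/mol too low.

Turn to the bond that forms. In the optimised structure you find C3-N8 at 1.76 Å at the transition state. The forecast of 1.93 Å for C3-N8 turned out 0.17 Å too long. For comparison, take C3-N8 at 1.42 Å at the product end of the path.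

Now the bond that breaks. You start from C3-N4 at 1.41 Å at the reactant end of the path, and next comes C3-N4 at 1.80 Å at the transition state. The forecast of 1.95 Å for C3-N4 turned out 0.15 Å too long, which counts as a hit.

For the rest of the picture you need two terms: charges are IAO charges and bond orders are Wiberg bond orders in the IAO basis. You read a bond order of 0.55 for C3-N8 at the transition state and a bond order of 0.52 for C3-N4. In the amidine core you see a bond order of 1.52 for N4-C1 and a bond order of 1.37 for C1-N8. The acetyl carbon carries 0.43 e on C3 at the reactant end of the path and then 0.45 e on C3 at the transition state.

How far has each bond come? C3-N8 has covered 51% of the way to its product bond order, and C3-N4 has covered 53% of the way to its product bond order. The two forming and breaking bonds have made 52% of their change in bond order on average, with a synchronicity of 0.98 at the transition state. The blind forecast that the transition state would be central holds: the saddle point is central.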